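Given `O=[C:3]=[NH:4].C=[CH:7]NC(=O)O>>C=[C:7](NC(=O)O)[C:3](=O)[NH2:4]`, how high is the barrier to making C3-C7 and N4-H7 and breaking C7-H7, and what margin belongs to a further step of the same class?

The steps of one class all share one pattern of changing bonds between the same elements; in this step a carbon-carbon bond forms, a hydrogen-nitrogen bond forms, a carbon-hydrogen bond breaks and a carbon-nitrogen double bond becomes a single bond; the members are steps that start from two molecules, taken from a public data set and computed anew. In the steps of one class the same bonds change and the same ones share an atom; the members have at most 10 non-hydrogen atoms.

One reactant, `[NH:4]=[C:3]=O`, is isocyanic acid: C3 stands between the oxygen and N4, doubly bonded to each, and N4 bears one hydrogen. The other, `C=[CH:7]NC(=O)O`, is vinylcarbamic acid: C7 carries a double bond to a methylene end, the nitrogen of the carbamic acid group and the hydrogen H7. The new bond C3-C7 forms between the central carbon of the isocyanic acid and this substituted vinyl carbon. C7-H7 breaks, and N4-H7 forms as a new bond to the same hydrogen. C3-N4 drops to a single bond. At the saddle point C3, N4, H7 and C7 form a ring of four atoms. New in the product `C=[C:7](NC(=O)O)[C:3]([NH2:4])=O` is a primary amide group on C7: C3 is its carbonyl carbon, N4 now bears two hydrogens, and C7 bears C3 in place of H7.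

The two barriers are taken from the separated molecules; one level serves throughout, B3LYP-D3(BJ)/def2-SVP in the gas phase, for geometries and harmonic frequencies too; in this class two molecules meet at the saddle point. A barrier with zero-point energy is the electronic barrier plus the change in the energy that vibrations retain at absolute zero. This step's barrier: 58.1 kcal/mol in electronic energy, 56.7 kcal/mol with zero-point energy; the correction is -1.4 kcal/mol. -1.8 kcal/mol is the median correction over 75 of the class's steps, and -2.5 kcal/mol to -0.5 kcal/mol holds four in five of them; the step told here lies inside that range. A margin of 1.3 kcal/mol around the electronic barrier less 1.8 kcal/mol took in at least four in five of these steps: keep it for a further step. Here: 58.1 kcal/mol less 1.8 kcal/mol leaves 56.3 kcal/mol, against 56.7 kcal/mol computed: 0.4 kcal/mol apart, inside the margin.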